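The reaction as drawn, `c1ccc([C:3]([CH:6]=[C:10]=[O:1])=[O:7])cc1.C[C:4]#[CH:5]>>C[c:4]1[o:7][c:3](-c2ccccc2)[cH:6][c:10](=[O:1])[cH:5]1`, puts a phenyl group on C3 and a methyl group on C4. As drawn, from left to right, this step is a [4+2] cycloaddition of an alpha-oxoketene with an alkyne to a 4H-pyran-4-one. In the oxoketene, C3 is a ketone carbon, doubly bonded to O7 and singly bonded to C6. C6 carries one hydrogen and is doubly bonded to C10, and C10 is doubly bonded to O1. In the alkyne, C4-C5 is a triple bond, and C5 is the terminal carbon, with one hydrogen. Two bonds form, and each joins one reactant to the other: O7-C4 links the ketone oxygen to the internal alkyne carbon, and C10-C5 links the ketene carbon to the terminal alkyne carbon. Within the oxoketene chain, O7-C3 drops to a single bond, C6-C10 drops to a single bond, and C3-C6 rises to a double bond. C4-C5 drops from a triple bond to a double bond. The ring of the product has six atoms: O7, C3, C6, C10, C5 and C4. As its zero a barrier has the separated molecules; barriers are told in electronic energy, at B3LYP-D3(BJ)/def2-SVP; no structure was relaxed in a solvent model: each such model acts on the gas-phase geometries as they are. The barrier of this step is 12.3 kcal/mol in the gas phase, 14.7 kcal/mol in a conductor-like polarizable continuum model of acetonitrile, a shift of +2.4 kcal/mol with the change of medium. With 277 steps of this class counted, the same change of medium shifts the barrier by +2.6 kcal/mol in the median, and by +1.4 kcal/mol to +3.3 kcal/mol in eight of ten; this step, itself counted, lies within that span. For a further step that belongs to this class, the barrier in the gas phase plus 2.6 kcal/mol serves as the estimate of the one in the conductor-like model of acetonitrile, plus or minus 1.2 kcal/mol, the farthest that the span runs from its median; such a margin leaves the continuum model's own error aside. For the step at hand, 12.3 kcal/mol plus 2.6 kcal/mol gives 14.9 kcal/mol, and the calculation in the conductor-like model of acetonitrile has 14.7 kcal/mol, and that leaves 0.2 kcal/mol, inside the margin; without the 2.6 kcal/mol of the rule the gap is 2.4 kcal/mol. This step's gas-phase barrier is better taken from ωB97M-V/def2-TZVP, which on the same geometries gives 20.0 kcal/mol.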